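The ring of atoms in which the bonds change has to be found in the reaction as drawn: `Fc1c(F)c(F)c([N:3]=[N+:9]=[N-:2])c(F)c1F.NC(=O)[CH:5]=[CH2:8]>>NC(=O)[C@@H:5]1[N:3](c2c(F)c(F)c(F)c(F)c2F)[N:9]=[N:2][CH2:8]1`.

The step drawn here, read from left to right, is a 1,3-dipolar cycloaddition of an azide to an alkene.

Which atoms make up that ring? At the saddle point the reacting atoms N3, N9, N2, C8 and C5 form a ring of five atoms. Three of them come from the azide and two from the alkene.

What is the azide? It is pentafluorophenyl azide, `[N-:2]=[N+:9]=[N:3]c1c(F)c(F)c(F)c(F)c1F`. A benzene ring carries fluorine on five of its carbons and the azide chain on the sixth. N3 is the nitrogen joined to that ring carbon, N9 is the middle nitrogen with the formal positive charge, and N2 is the terminal nitrogen with the formal negative charge. A double bond joins N3 to N9, and another joins N9 to N2.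

What is the alkene? It is acrylamide, `[CH2:8]=[CH:5]C(N)=O`. C5 is the alkene carbon that carries the primary amide group and one hydrogen, and C8 is the methylene end with two hydrogens. A double bond joins C5 to C8. The amide group itself stands outside the reacting atoms.

Which bonds change? Two bonds form: N3-C5 joins the nitrogen on the aromatic ring to the carbon with the amide group, and N2-C8 joins the terminal nitrogen to the methylene end. N3-N9 drops to a single bond, and C5-C8 drops to a single bond. N2-N9 stands as a double bond in both drawings. No hydrogen changes its place as drawn.

What is new in the product, `NC(=O)[C@H:5]1[CH2:8][N:2]=[N:9][N:3]1c1c(F)c(F)c(F)c(F)c1F`? The new ring is a triazoline with its three nitrogens in a row. N3 bears the pentafluorophenyl group, C5 bears the amide group and one hydrogen and is now a stereocentre, C8 keeps its two hydrogens, and N9 and N2 carry no formal charge.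

Counted from the separated molecules; in this class two molecules meet at the saddle point; all at B3LYP-D3(BJ)/def2-SVP, geometries and harmonic frequencies too, as ideal gases at 298.15 K and 1 atm each. The Gibbs free energy of activation is the electronic barrier plus the changes in zero-point energy and thermal enthalpy, plus the entropy term, which is minus the temperature times the change in entropy. The barrier goes from 6.9 kcal/mol in electronic energy to 21.8 kcal/mol in free energy: by +14.9 kcal/mol. The entropy term alone comes to +14.1 kcal/mol: at the saddle point two molecules move as one unit, and free motion has turned into vibration. In the 470 reactions counted for this class the median correction is +13.9 kcal/mol, four in five from +12.9 kcal/mol to +15.1 kcal/mol; here it lies inside that range. For a further reaction of the class: its electronic barrier plus 13.9 kcal/mol, margin 1.2 kcal/mol: enough in at least four of five counted reactions. For this reaction the sum is 20.8 kcal/mol, the computed barrier 21.8 kcal/mol: a gap of 1.0 kcal/mol, inside the margin.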